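I start with the drawing, and I read the groups on the reacting atoms: `CC/[CH:4]=[CH:2]/[CH2:6][Si:7](F)(F)F>>CC[C@H:4]([CH:2]=[CH2:6])[Si:7](F)(F)F`

Si7 carries three fluorines and sits on C6. C6 is a methylene carbon joined to C2. C2 bears one hydrogen and is double-bonded to C4. C4 bears one hydrogen and an ethyl group. So the silicon begins at one end of a three-carbon unit, and the ethyl group marks the other end.

Now the right-hand side. Si7 stands on C4, which also keeps its ethyl group and its hydrogen. C2 and C6 now make a terminal vinyl group. I write down the bond changes. Si7-C4 forms. Si7-C6 breaks. As drawn, C2-C4 drops to a single bond, and C6-C2 rises to a double bond. C4 comes out as a stereocentre in the drawn product.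

The step drawn here, read from left to right, is a 1,3-silyl shift of an allylsilane.

I have my questions. How high is the saddle point between these two ends? From which zero do I count it? What happens to the number when the level changes on the same geometries? Where does the step end?

I need a convention before I take any energy: here the level is ωB97M-V/def2-TZVP//B3LYP-D3(BJ)/def2-SVP in the gas phase, energies are told in electronic energy and a barrier is measured from the reactant at its lowest located minimum, save where something else is named. The climb comes to a 47.1 kcal/mol barrier in electronic energy above the reactant at its lowest located minimum at ωB97M-V/def2-TZVP//B3LYP-D3(BJ)/def2-SVP in the gas phase.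

Now the zero. One molecule goes in and one comes out, so I have no separated partners to deal with. The minimum at the end of the path is a starting point of its own. From that minimum, the calculation has a 47.1 kcal/mol barrier in electronic energy above the minimum at the reactant end of the path at ωB97M-V/def2-TZVP//B3LYP-D3(BJ)/def2-SVP in the gas phase.

Next I hold the geometries and swap the level. Side by side, the barrier in electronic energy above the reactant at its lowest located minimum in the gas phase, always with the saddle point and the minima on both sides as optimised at B3LYP-D3(BJ)/def2-SVP, comes to 46.4 kcal/mol at B3LYP-D3(BJ)/def2-SVP, 42.5 kcal/mol at PBE0-D3(BJ)/def2-SVP, 45.9 kcal/mol at ωB97X-D/def2-SVP, 48.3 kcal/mol at ωB97X-D/def2-TZVP and 47.1 kcal/mol at ωB97M-V/def2-TZVP.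

I take the shifts one at a time. With B3LYP-D3(BJ)/def2-SVP as the reference, PBE0-D3(BJ)/def2-SVP//B3LYP-D3(BJ)/def2-SVP gives a barrier, counted from the reactant at its lowest located minimum, that is 3.9 kcal/mol lower, in electronic energy in the gas phase.

On to the second comparison. With B3LYP-D3(BJ)/def2-SVP as the reference, ωB97X-D/def2-SVP//B3LYP-D3(BJ)/def2-SVP moves the barrier, counted from the reactant at its lowest located minimum, by no more than 0.5 kcal/mol, in electronic energy in the gas phase: the two values count as about the same.

I commit to the third. With B3LYP-D3(BJ)/def2-SVP as the reference, ωB97X-D/def2-TZVP//B3LYP-D3(BJ)/def2-SVP gives a barrier, counted from the reactant at its lowest located minimum, that is 1.9 kcal/mol higher, in electronic energy in the gas phase.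

Where does the step lead? I note a 3.1 kcal/mol reaction energy in electronic energy between the minima at the two ends of the path at B3LYP-D3(BJ)/def2-SVP in the gas phase. I close on a 4.2 kcal/mol reaction energy in electronic energy between the minima at the two ends of the path at ωB97M-V/def2-TZVP//B3LYP-D3(BJ)/def2-SVP in the gas phase.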